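Student: When somebody quotes the barrier of this cycloaddition, which number do they mean?

Tutor: Let us begin with the two molecules as drawn. The diene `[CH2:1]=[CH:6]/[CH:4]=[CH:5]/C` carries a methyl group on C5, while its other terminus, C1, is a plain methylene end; C4 and C6 are the inner carbons. In the partner `[CH2:8]=[CH:7]C(=O)C(F)(F)F`, C7 bears a carbonyl group, which in turn holds a trifluoromethyl group, and C8 is an unsubstituted methylene end. With labels the whole step is `C/[CH:5]=[CH:4]/[CH:6]=[CH2:1].O=C(C(F)(F)F)[CH:7]=[CH2:8]>>C[C@H:5]1[CH:4]=[CH:6][CH2:1][CH2:8][C@@H:7]1C(=O)C(F)(F)F`.

Two bonds form, C1-C8 and C5-C7, so a ring closes. C1-C6 drops to a single bond, C4-C5 drops to a single bond, and C8-C7 drops to a single bond. C6-C4 rises to a double bond. In the product, the methyl-bearing C5 and the acyl-bearing C7 are neighbours in a cyclohexene. At the saddle point the reacting atoms form a ring of six atoms, the approach is exo, and the diene is s-cis.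

That is one saddle point. How high does it lie above the two separate molecules? And does that height stay put when the same geometries are handed to another level of theory, or placed in a solvent model?

Before any energy, the convention: unless something else is named, an energy here is an electronic energy at ωB97M-V/def2-TZVP on geometries from B3LYP-D3(BJ)/def2-SVP in the gas phase, and a barrier is counted from the separated molecules. Under that convention the climb comes out as a 13.4 kcal/mol barrier in electronic energy above the separated molecules at ωB97M-V/def2-TZVP//B3LYP-D3(BJ)/def2-SVP in the gas phase.

Now the levels side by side: keeping the structures of the saddle point and of the minima on both sides as B3LYP-D3(BJ)/def2-SVP gave them, the barrier in electronic energy above the separated molecules in the gas phase is 4.7 kcal/mol at B3LYP-D3(BJ)/def2-SVP, 3.8 kcal/mol at B3LYP-D3(BJ)/6-31G(d), 6.3 kcal/mol at PBE0-D3(BJ)/def2-TZVP, 10.9 kcal/mol at ωB97X-D/6-311+G(d,p) and 13.4 kcal/mol at ωB97M-V/def2-TZVP. Each can also be set against the level that produced the geometries. With the other small basis set, in electronic energy in the gas phase, the change from B3LYP-D3(BJ)/def2-SVP to B3LYP-D3(BJ)/6-31G(d)//B3LYP-D3(BJ)/def2-SVP moves the barrier, counted from the separated molecules, by 0.9 kcal/mol, which counts as about the same. For the second functional, in electronic energy in the gas phase, the change from B3LYP-D3(BJ)/def2-SVP to PBE0-D3(BJ)/def2-TZVP//B3LYP-D3(BJ)/def2-SVP raises the barrier, counted from the separated molecules, by 1.7 kcal/mol. For the third, in electronic energy in the gas phase, the change from B3LYP-D3(BJ)/def2-SVP to ωB97X-D/6-311+G(d,p)//B3LYP-D3(BJ)/def2-SVP raises the barrier, counted from the separated molecules, by 6.2 kcal/mol.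

What does a surrounding medium do to the height? For toluene, going from the gas phase to a conductor-like polarizable continuum model of toluene at B3LYP-D3(BJ)/def2-SVP, in electronic energy, moves the barrier, counted from the separated molecules, by 0.1 kcal/mol, which counts as about the same. With the other model of the same solvent, going from the gas phase to the SMD (solvation model based on density) continuum model of toluene at B3LYP-D3(BJ)/def2-SVP, in electronic energy, moves the barrier, counted from the separated molecules, by 0.1 kcal/mol, which counts as about the same. For acetonitrile, going from the gas phase to a conductor-like polarizable continuum model of acetonitrile at B3LYP-D3(BJ)/def2-SVP, in electronic energy, moves the barrier, counted from the separated molecules, by 0.3 kcal/mol, which counts as about the same. Finally, going from the gas phase to the SMD (solvation model based on density) continuum model of acetonitrile at B3LYP-D3(BJ)/def2-SVP, in electronic energy, moves the barrier, counted from the separated molecules, by 0.6 kcal/mol, which counts as about the same.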